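Start with what you can see on the two molecules. In the diazo compound `CC[CH:2]=[N+:6]=[N-:1]`, C2 carries an ethyl group and one hydrogen, N6 in the middle of the chain has the formal plus charge, and N1 at the end has the formal minus charge. In the alkyne `COC(=O)C[C:4]#[C:8]C`, C8 carries a methyl group, and C4 carries a methylene group that leads on to a methyl ester. Neither C4 nor C8 carries a hydrogen. The two alkyne carbons bear different groups, so you have to keep track of which one meets which end of the diazo compound. Here is the step as drawn: `CC[CH:2]=[N+:6]=[N-:1].COC(=O)C[C:4]#[C:8]C>>CC[C@H:2]1[N:6]=[N:1][C:8](C)=[C:4]1CC(=O)OC`. As drawn, from left to right, this step is a 1,3-dipolar cycloaddition of a diazo compound to an alkyne.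

Now go through the labels with me. C2 ends up joined to C4 and N1 ends up joined to C8, so two bonds form, C2-C4 and N1-C8. The product `CC[C@H:2]1[N:6]=[N:1][C:8](C)=[C:4]1CC(=O)OC` has a ring of five atoms. Going round it you meet C2, N6, N1, C8 and C4. The ethyl group stays on C2, the methyl group stays on C8, and the methylene group with its ester stays on C4. The atoms of the ester group keep their bonds as drawn. C2-N6 drops to a single bond, and C4-C8, drawn triple in the alkyne, is drawn double in the ring. In that ring, N6 and N1 are joined by a double bond as well, and C2 is the one ring atom with a hydrogen.

Two conventions now. Energies are given in electronic energy at B3LYP-D3(BJ)/def2-SVP in the gas phase and a barrier is counted from the complex of the two partners, unless something else is named. By bond order is meant the Wiberg bond order in the IAO basis.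

Keep your eye on the pairs C2 with C4 and N1 with C8. On the computed path, the point at 2% of the stretch of the path in which the bonds change has an electronic energy at B3LYP-D3(BJ)/def2-SVP in the gas phase of 10.3 kcal/mol above the complex of the two partners, with 2.67 Å for C2-C4 (bond order 0.06), 2.63 Å for N1-C8 (0.06). Where does the transition state lie? The transition state is reached at 31% of the stretch of the path in which the bonds change. Is it early or late? At the transition state the two forming bonds stand, on average, at 25% of their change in bond order; under 40% counts as early and over 60% as late, so it is early; the per cent of the stretch measures something else, the place on the way. How high is it? The calculation gives a barrier of 17.6 kcal/mol above the complex of the two partners, in electronic energy at B3LYP-D3(BJ)/def2-SVP in the gas phase. Beside it stands a barrier of 19.6 kcal/mol above the complex of the two partners, in electronic energy at ωB97M-V/def2-TZVP//B3LYP-D3(BJ)/def2-SVP in the gas phase. The path runs in one stage.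

Return to C2 and C4, and to N1 and C8. Next in the calculation, the point at 76% of the stretch of the path in which the bonds change has an electronic energy at B3LYP-D3(BJ)/def2-SVP in the gas phase of 15.4 kcal/mol below the complex of the two partners, with 1.73 Å for C2-C4 (bond order 0.87), 1.86 Å for N1-C8 (0.76). The path goes on beyond the point at 76% of that stretch: the energy there is still 35.6 kcal/mol above the minimum at the product end of the path. The step has a reaction energy of -51.0 kcal/mol between the minima at the two ends of the path, in electronic energy at B3LYP-D3(BJ)/def2-SVP in the gas phase.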